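We begin at the reactant end of the path, with the two molecules side by side on the board and every bond as drawn: `C=CC[N:6]=[N+:3]=[N-:4].c1cc(C[C:5]#[CH:8])co1>>C=CC[n:6]1[n:3][n:4][cH:8][c:5]1Cc1ccoc1`. As drawn, from left to right, this step is a 1,3-dipolar cycloaddition of an azide to an alkyne.

Take the azide, `C=CC[N:6]=[N+:3]=[N-:4]`. Its three nitrogens run in a chain: N6 carries the allyl group, N3 stands in the middle with the formal plus charge, and N4 stands at the open end with the formal minus charge. N6-N3 and N3-N4 are both drawn double. Now the alkyne, `[CH:8]#[C:5]Cc1ccoc1`. C8 is the terminal carbon of the triple bond and carries a hydrogen. C5 is the inner carbon and carries a methylene group, and that methylene leads on to a furan ring, five-membered with one oxygen in it.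

The product, `C=CC[n:6]1[n:3][n:4][cH:8][c:5]1Cc1ccoc1`, holds a new five-membered ring with three nitrogens and two carbons. Around that ring run N6, N3, N4, C8 and C5. N6 keeps the allyl group and is now bonded to C5, which keeps the methylene and its furan. C8 keeps its hydrogen and is now bonded to N4. Two bonds form, then: N6-C5 and N4-C8.

We fix our terms for the walk along the path. Unless something else is named, an energy here is an electronic energy at B3LYP-D3(BJ)/def2-SVP in the gas phase and a barrier is counted from the complex of the two partners. Bond orders are Wiberg bond orders in the IAO basis and charges are IAO charges.

We walk from the reactant end toward the product end, and the place to find is the saddle between them. Where does the transition state lie? The transition state is reached at 30% of the stretch of the path in which the bonds change.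

The atoms to look at there are the pairs that the new bonds join, N6 with C5 and N4 with C8. In the calculation, 30% of the way along the stretch of the path in which the bonds change, the electronic energy at B3LYP-D3(BJ)/def2-SVP in the gas phase lies 18.7 kcal/mol above the complex of the two partners; N6-C5 measures 2.21 Å (bond order 0.26), N4-C8 measures 2.14 Å (0.32).

How high is the barrier at that saddle? The calculation gives an 18.7 kcal/mol barrier in electronic energy above the complex of the two partners at B3LYP-D3(BJ)/def2-SVP in the gas phase. Beside it the calculation sets a 23.4 kcal/mol barrier in electronic energy above the complex of the two partners at ωB97M-V/def2-TZVP//B3LYP-D3(BJ)/def2-SVP in the gas phase.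

How far have the two forming bonds come there? At the transition state the two forming bonds stand, on average, at 22% of their change in bond order; under 40% counts as early and over 60% as late, so it is early; the per cent of the stretch measures something else, the place on the way.

Now we walk on along the path toward the product side, and N6-C5 and N4-C8 are again the bonds to read. By the calculation, 97% of the way along the stretch of the path in which the bonds change, the electronic energy at B3LYP-D3(BJ)/def2-SVP in the gas phase lies 56.0 kcal/mol below the complex of the two partners; N6-C5 measures 1.49 Å (bond order 1.14), N4-C8 measures 1.40 Å (1.28). From the point at 97% of that stretch the energy has 13.1 kcal/mol yet to fall to the minimum at the product end of the path. The calculation arrives at a -69.1 kcal/mol reaction energy in electronic energy between the minima at the two ends of the path at B3LYP-D3(BJ)/def2-SVP in the gas phase.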